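Which groups sit on the atoms that react? The step as drawn is `CS(=O)(=O)[N:8]=[N+:4]=[N-:7].CO/[CH:9]=[CH:1]/C=O>>CO[C@H:9]1[N:8](S(C)(=O)=O)[N:4]=[N:7][C@@H:1]1C=O`. The azide is a chain of three nitrogens: N8 at one end carries a methanesulfonyl group, N4 stands in the middle, and N7 at the other end carries no group. In the alkene, C9 carries a methoxy group and C1 carries a formyl group, and these two carbons are joined by the double bond. The step drawn here, read from left to right, is a 1,3-dipolar cycloaddition of an azide to an alkene.

What has to happen to the bonds? N8-C9 forms and N7-C1 forms, so two bonds form. C9-C1 drops to a single bond, and N8-N4 drops to a single bond. In the product a ring of five atoms closes, made of C9, N8, N4, N7 and C1, with the methoxy group still on C9, the formyl group still on C1 and the methanesulfonyl group still on N8.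

The drawing stops there. How high is the barrier, how far does that figure differ from one level of theory to another, and what is the reaction energy at each level? Before any figure means anything, one thing has to be known: where the structures came from. The saddle point and the minima on both sides were optimised at B3LYP-D3(BJ)/def2-SVP, and each other level named below is a single point on those geometries. At the saddle point the reacting atoms form a ring of five atoms, and the arrangement is s-cis: the non-reacting carbonyl group on C1 has its oxygen on the same side of its bond to C1 as the double bond C9-C1.

Now the convention: energies are given in electronic energy at B3LYP-D3(BJ)/def2-SVP in the gas phase and a barrier is counted from the separated molecules, unless something else is named. The starting figure is a barrier of 8.5 kcal/mol in electronic energy above the separated molecules at B3LYP-D3(BJ)/def2-SVP in the gas phase. For the whole step the calculation has a reaction energy that comes to -19.5 kcal/mol in electronic energy between the separate, relaxed molecules of the two sides at B3LYP-D3(BJ)/def2-SVP in the gas phase.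

How much of that barrier belongs to the dispersion term? At B3LYP-D3(BJ)/def2-SVP, in electronic energy, the D3(BJ) dispersion term lowers the barrier, counted from the separated molecules, by 9.2 kcal/mol. What do the geometries give with the term removed? A single point there shows a barrier of 17.7 kcal/mol in electronic energy above the separated molecules at B3LYP/def2-SVP//B3LYP-D3(BJ)/def2-SVP in the gas phase. Beside that barrier stands a reaction energy that comes to -11.3 kcal/mol in electronic energy between the separate, relaxed molecules of the two sides at B3LYP/def2-SVP//B3LYP-D3(BJ)/def2-SVP in the gas phase.

What happens when the functional and the basis set are both exchanged? The next level to ask is PBE0-D3(BJ)/def2-TZVP. Its single point comes to a barrier of 14.4 kcal/mol in electronic energy above the separated molecules at PBE0-D3(BJ)/def2-TZVP//B3LYP-D3(BJ)/def2-SVP in the gas phase. The step as a whole has a reaction energy that comes to -19.8 kcal/mol in electronic energy between the separate, relaxed molecules of the two sides at PBE0-D3(BJ)/def2-TZVP//B3LYP-D3(BJ)/def2-SVP in the gas phase. And measured against the geometry's own level? From B3LYP-D3(BJ)/def2-SVP to PBE0-D3(BJ)/def2-TZVP//B3LYP-D3(BJ)/def2-SVP the barrier, counted from the separated molecules, rises by 5.9 kcal/mol; both barriers are in electronic energy in the gas phase.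

One more level remains to be asked. Its single point comes to a barrier of 16.5 kcal/mol in electronic energy above the separated molecules at ωB97M-V/def2-TZVP//B3LYP-D3(BJ)/def2-SVP in the gas phase. For the whole step it has a reaction energy that comes to -22.4 kcal/mol in electronic energy between the separate, relaxed molecules of the two sides at ωB97M-V/def2-TZVP//B3LYP-D3(BJ)/def2-SVP in the gas phase. What is the shift this time? From B3LYP-D3(BJ)/def2-SVP to ωB97M-V/def2-TZVP//B3LYP-D3(BJ)/def2-SVP the barrier, counted from the separated molecules, rises by 8.0 kcal/mol; both barriers are in electronic energy in the gas phase.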